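`C[C@@H:4]1[CH:2]=[C:1](C2OCCO2)[CH2:9][S:8]1(=O)=O`

Start with the groups, and take your time over them. The reactant is a five-membered ring. S8 sits in that ring with two oxygens on it, bonded to C4 on one side and to C9 on the other. C4 bears a methyl group and one hydrogen, and it is a stereocentre as drawn. C9 is a plain methylene. Next to these two carbons lie C2 and C1, joined by the ring's double bond. C2 carries one hydrogen. C1 carries the one big substituent of the molecule, and that substituent is itself a five-membered ring with two oxygens in it, attached through the carbon between those oxygens.

Here is the reaction as drawn: `C[C@@H:4]1[CH:2]=[C:1](C2OCCO2)[CH2:9][S:8]1(=O)=O>>C/[CH:4]=[CH:2]\[C:1](C1OCCO1)=[CH2:9].O=[S:8]=O`. The step drawn here, read from left to right, is a cheletropic loss of sulfur dioxide from a 3-sulfolene to a diene.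

What leaves? S8 with its two oxygens. What stays? A chain that runs C4, C2, C1, C9, with the methyl group still on C4 and the oxygen-bearing ring still on C1. Now compare the two sides. Two bonds break, C4-S8 and C9-S8. C4-C2 rises to a double bond, C1-C9 rises to a double bond, and C2-C1 drops to a single bond.

That leaves three things open for you. Where on the path does the transition state lie? How high is it? And do the two bonds to sulfur go together or one after the other?

Now to the calculation. Barriers are counted from the minimum at the reactant end of the path; unless something else is named they are given in electronic energy, in the gas phase, at B3LYP-D3(BJ)/def2-SVP. Charges are IAO charges and bond orders are Wiberg bond orders in the IAO basis.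

Put your eye on the two bonds to S8, and on the energy beside them. 1% into the stretch of the path in which the bonds change, the electronic energy at B3LYP-D3(BJ)/def2-SVP in the gas phase stands at 5.0 kcal/mol above the minimum at the reactant end of the path; C4-S8 is 1.93 Å long (bond order 0.67), C9-S8 is 1.86 Å long (0.72).

Where is the top of the climb? The transition state lies at 46% of the stretch of the path in which the bonds change. And how far have the bond changes come there? Judged by how far the bond changes have come, the transition state is central.

What do the two bonds to S8 look like at that top? 46% into the stretch of the path in which the bonds change, the electronic energy at B3LYP-D3(BJ)/def2-SVP in the gas phase stands at 20.7 kcal/mol above the minimum at the reactant end of the path; C4-S8 is 2.45 Å long (bond order 0.28), C9-S8 is 2.26 Å long (0.38).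

How high is the climb, then? The calculation gives a barrier in electronic energy above the minimum at the reactant end of the path at B3LYP-D3(BJ)/def2-SVP in the gas phase that comes to 20.7 kcal/mol. Right beside it stands a barrier in electronic energy above the minimum at the reactant end of the path at ωB97M-V/def2-TZVP//B3LYP-D3(BJ)/def2-SVP in the gas phase that comes to 36.5 kcal/mol.

Now the sequence. Do the two bonds go together, or does one go ahead of the other? C4-S8 is half changed at 38% of the stretch of the path in which the bonds change, and C9-S8 is half changed at 45% of that stretch.

And the shape of the path as a whole? The path runs in two stages through a single transition state, with no minimum between them.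

Go on past the top and look at C4-S8 and C9-S8 again. 75% into the stretch of the path in which the bonds change, the electronic energy at B3LYP-D3(BJ)/def2-SVP in the gas phase stands at 13.8 kcal/mol above the minimum at the reactant end of the path; C4-S8 is 2.76 Å long (bond order 0.08), C9-S8 is 2.61 Å long (0.13). The point at 75% of that stretch is not the path's end: its energy stands 12.3 kcal/mol above the minimum at the product end of the path. The step carries a 1.5 kcal/mol reaction energy in electronic energy between the minima at the two ends of the path at B3LYP-D3(BJ)/def2-SVP in the gas phase. On the same geometries the more reliable ωB97M-V/def2-TZVP gives this step a reaction energy of +14.7 kcal/mol.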